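The forecaster could see the two reactants, the product and the bond that forms, and it could see none of the computed energies or lengths. A chemist with only the drawing stands in the same place. The step as drawn is `c12OCOc2c(-c2c(NS(=O)(=O)c3cc(Cl)ccc3Cl)cccc2)[c:2]([cH:6][cH:7]1)O.[CH3:8]>>c1ccc(NS(c2cc(ccc2Cl)Cl)(=O)=O)c(C2C3=C([CH:7][C@@H:6]([C:2]=2O)[CH3:8])OCO3)c1`. The methyl carbon C8 bonds to C6, a ring carbon that carries hydrogen in the substrate and stands between C7 and C2. C2 carries the hydroxyl group, and the aryl sulfonamide arm sits on the ring carbon beside C2. In the product, C6 holds both the methyl group and its hydrogen, and the unpaired electron is drawn on C7.

The change drawn is an attack of a small carbon radical at a carbon of a six-membered aromatic ring.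

The forecaster reasoned that the new bond at C6 would largely repay what the ring would give up. It argued that the unpaired electron would spread onto C7 and C2, and that the hydroxyl oxygen on C2 should help to hold it. The forecaster thought the dioxole oxygen should give a further small help. It judged that the polar gain would be small for a nearly neutral radical. The forecaster assumed that attack at C6 would meet little hindrance. It reasoned that dispersion with so large a substrate would pull the saddle point down a little further. The forecaster judged methyl addition to plain benzene to be the right yardstick, and it expected these helps to take a small amount off that barrier. It pictured an early transition state, so it expected the forming C6-C8 bond to be long there.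

Now the calculation. For the energies, the zero is the separated molecules, in gas-phase electronic energy. Behind the structures and energies stands the neural network potential OrbMol v2.

Attack of the methyl radical at C6 faces an 11.2 kcal/mol barrier. The blind guess of 7.5 kcal/mol for the barrier was 3.7 kcal/mol too low. For the balance of the whole step, the calculation shows a -16.2 kcal/mol reaction energy between the separated, relaxed molecules of the two sides. The barrier belongs to one initial conformer.

The ring bonds around C6 appear in the substrate as C2-C6 at 1.39 Å at the reactant end and C6-C7 at 1.40 Å at the path's start. The product structure has C2-C6 measuring 1.51 Å at the path's end and C6-C7 at 1.51 Å in the path's last minimum, along with C6-C8 of length 1.54 Å at the product end. The saddle point itself shows C2-C6 of length 1.41 Å at the saddle point and C6-C7 at 1.42 Å in the transition state. The forming bond appears there as C6-C8 at 2.19 Å at the saddle. The guess of 2.31 Å for C6-C8 came out 0.12 Å too long. The potential imitates ωB97M-V with def2-TZVPD. A correction fitted to DFT on like steps raised the energy of the separated reactants by four tenths of a kcal/mol.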